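Bonds to make and break, by atom label, starting from the drawing: `C/[N:7]=[CH:2]/[CH:9]=[N+:5]=[N-:4]>>C[n:7]1[cH:2][cH:9][n:5][n:4]1`. The step drawn here, read from left to right, is a ring closure of an alpha-diazoimine to a 1,2,3-triazole. N7-N4 is the one new bond, and no bond is lost outright. The left side is an open chain: a methyl group on N7, N7 double-bonded to C2, C2 singly bonded to C9, and C9 carrying the diazo unit, with N5 as its central nitrogen, formally positive, and N4 at its end, formally negative. The right side is a neutral five-membered ring of N7, C2, C9, N5 and N4, a triazole in which N7 is bonded to the methyl carbon, C2 and N4. Written with localised bonds, N7-C2 and C9-N5 each drop to a single bond and C2-C9 rises to a double bond. N4 carries no hydrogen or substituent; C2 and C9 each bear one hydrogen.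

Each reaction energy is taken between the reactant and the product, each at its lowest located minimum; one set of geometries, optimised at B3LYP-D3(BJ)/def2-SVP, serves both levels; the comparison is of electronic energies in the gas phase. This step's reaction energy is -22.2 kcal/mol at B3LYP-D3(BJ)/def2-SVP and -26.6 kcal/mol at ωB97M-V/def2-TZVP; that is a shift of -4.4 kcal/mol. Over 92 counted steps of this class, the shift has its median at -4.5 kcal/mol; -5.7 kcal/mol to -3.9 kcal/mol holds eight of ten; among those counted, this step lies inside that span. Given a further step of the class, take 4.5 kcal/mol off its reaction energy at B3LYP-D3(BJ)/def2-SVP to estimate the one at ωB97M-V/def2-TZVP; 1.2 kcal/mol is the margin, as far as that span reaches from the median; the margin tells how well the one level can stand in for the other in this class, not how accurate either is. For this step the rule yields -22.2 kcal/mol less 4.5 kcal/mol, that is -26.7 kcal/mol, against -26.6 kcal/mol at ωB97M-V/def2-TZVP; the difference, 0.1 kcal/mol, is inside the margin.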